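Which bonds change in `CO[C:1]1=[CH:3][C:4](=O)[C@@H:2]1OC(C)(C)C>>CO/[C:1]([CH:3]=[C:4]=O)=[CH:2]/OC(C)(C)C`, how far is the barrier of this step corrected, and what margin belongs to a further reaction of its class?

The step drawn here, read from left to right, is an electrocyclic ring opening of a cyclobutenone to a vinylketene.

The bond that has to be broken is C4-C2, and it is the one bond broken in this step. No bond forms between atoms that are apart in the reactant. Three further bonds change their order. C4-C3 rises to a double bond. C1-C2 rises to a double bond. C3-C1 drops to a single bond.

The reactant `CO[C:1]1=[CH:3][C:4](=O)[C@@H:2]1OC(C)(C)C` holds a four-membered ring of carbon atoms, which runs from C1 to C3, on to C4, on to C2 and back to C1. In this ring, C3-C1 is the double bond, and it lies opposite C4-C2. C1 bears a methoxy group, joined through its oxygen, and C3 bears one hydrogen. C4 is the ketone carbon: it carries a doubly bonded oxygen outside the ring and stands between C3 and C2. C2 is the saturated ring carbon. It bears one hydrogen and a tert-butoxy group, and it is a stereocentre with its configuration drawn.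

The product `CO/[C:1]([CH:3]=[C:4]=O)=[CH:2]/OC(C)(C)C` is an open chain. New in it is the ketene unit: C4 now bears only C3 and its oxygen, with a double bond to each, and C3 keeps its hydrogen. Also new is the double bond between C1 and C2, which joins the carbon with the methoxy group to the carbon with the tert-butoxy group. C2 is now a doubly bonded carbon with one hydrogen, and the drawn product has the two oxygen groups trans across C1-C2.

Counted from the reactant at its lowest located minimum; in this class one molecule passes through the saddle point; all at B3LYP-D3(BJ)/def2-SVP, geometries and harmonic frequencies too, as an ideal gas at 298.15 K and 1 atm.

The Gibbs free energy of activation is the electronic barrier plus the changes in zero-point energy and thermal enthalpy, plus the entropy term, which is minus the temperature times the change in entropy.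

The barrier goes from 31.4 kcal/mol in electronic energy to 29.8 kcal/mol in free energy: by -1.6 kcal/mol.

Over 606 counted reactions of the class: a median of -1.8 kcal/mol, -2.4 kcal/mol to -1.3 kcal/mol for four in five; here it lies inside that range.

Among these reactions a correction of -1.8 kcal/mol brought the electronic barrier to the one in free energy, within a margin of 0.6 kcal/mol, in at least four cases in five.

What the median correction gives here, 29.6 kcal/mol, misses the computed 29.8 kcal/mol by 0.2 kcal/mol: inside the margin.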